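The groups at the reacting atoms can be read off the drawing: `CC(=O)[N-:7][N+:1](C)=[CH2:2].C[C:6](C)=[CH2:5]>>CC(=O)[N:7]1[N:1](C)[CH2:2][CH2:5][C:6]1(C)C`. As drawn, from left to right, this step is a 1,3-dipolar cycloaddition of an azomethine imine to an alkene.

Which groups stand on the azomethine imine, `[CH2:2]=[N+:1](C)[N-:7]C(C)=O`? Its three reacting atoms form the chain N7, N1, C2. N7 carries the formal negative charge and an acetyl group, joined through the carbonyl carbon. N1, in the middle of the chain, carries the formal positive charge and a methyl group, and it is double-bonded to C2. C2 is a methylene end, with two hydrogens and no carbon substituent.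

What does the alkene, `[CH2:5]=[C:6](C)C`, bring? Its double bond joins C5 and C6. C5 is a methylene end with two hydrogens. C6 carries two methyl groups and no hydrogen.

Which atoms become bonded? Two bonds form. The new bond C2-C5 joins the two methylene ends, and the new bond N7-C6 joins the acylated nitrogen to the carbon with the two methyl groups.

Which bonds change their order? C2-N1 drops to a single bond, and C5-C6 drops to a single bond. No bond breaks in the change as drawn.

What is new in the product, `CC(=O)[N:7]1[N:1](C)[CH2:2][CH2:5][C:6]1(C)C`? It has a five-membered ring made of N7, N1, C2, C5 and C6. Both formal charges are gone. C6 is now a quaternary carbon bonded to N7, and C2 and C5 are now neighbouring methylene groups of the ring.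

Both barriers are electronic energies in the gas phase, counted from the separated molecules, on geometries from B3LYP-D3(BJ)/def2-SVP. The barrier of this step: 7.1 kcal/mol at B3LYP-D3(BJ)/def2-SVP; 13.2 kcal/mol at ωB97M-V/def2-TZVP; the move, +6.1 kcal/mol. Among the 95 steps of its class computed alike the median move is +5.7 kcal/mol; between +5.0 kcal/mol and +7.1 kcal/mol lie eight of ten: this step lies inside that span. Add the class's median to a barrier at B3LYP-D3(BJ)/def2-SVP: in eight of ten or more of these steps the sum lay within 1.4 kcal/mol of the barrier at ωB97M-V/def2-TZVP; on a next step of the class allow for as much. This step's own sum, 12.8 kcal/mol, misses its barrier at ωB97M-V/def2-TZVP by 0.4 kcal/mol: within the allowance; taken as it is, the barrier at B3LYP-D3(BJ)/def2-SVP misses that at ωB97M-V/def2-TZVP by 6.1 kcal/mol; this step is itself among the 95 steps counted.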